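`CSc1scc2c1[C:6](=[O:3])CCC2.[MnH:1]<-1<-2(<-[C-]#[O+])(<-[P:5](C(C)C)(CC[NH:7]2CC[P:8]1(C(C)C)C(C)C)C(C)C)<-[C-]#[O+]`

Start with what stays put: the thiophene ring, its methylthio group and the fused six-membered ring all come through the step intact, and everything on the metal except H1 stays there too. Here is the step. `CSc1scc2c1[C:6](=[O:3])CCC2.[MnH:1]<-1<-2(<-[C-]#[O+])(<-[P:5](C(C)C)(CC[NH:7]2CC[P:8]1(C(C)C)C(C)C)C(C)C)<-[C-]#[O+]>>CSc1scc2c1[C@@H:6]([O-:3])CCC2.[Mn+:1]<-1<-2(<-[P:5](C(C)C)(C(C)C)CC[NH:7]1CC[P:8]2(C(C)C)C(C)C)(<-[C-]#[O+])<-[C-]#[O+]`. The change drawn is a hydride transfer from manganese to a carbonyl carbon, which gives an ion pair. By the drawing, C6-H1 forms while Mn1-H1 breaks. In the starting complex Mn1 holds two carbon monoxide ligands and an amine pincer with two diisopropylphosphino arms. Keep an eye on two other atoms: O3 sits on the ketone carbon C6, and H7 sits on the amine nitrogen N7. The two drawn molecules form a single complex at the start. Both energies and geometries were obtained with OrbMol v2, which is a neural network potential. The complex was taken as a singlet at all three points.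

The forecaster saw the structures, the type of step, the method and a remark on the start, but no number. The forecaster judged that the two carbon monoxide ligands drew density from the metal, yet the phosphine arms and the amine donated strongly enough to leave H1 hydridic and easy to release. It reasoned that the electron-rich thiophene ring and the methylthio group fed the carbonyl and crowded C6, which made C6 a weaker acceptor than in a simple ketone. It expected the main help from H7 on N7, which held O3 in place, steadied the growing negative charge and tightened to a strong contact in the product. It judged that separating charge in the gas phase made the step uphill, with the tight contact between alkoxide and cation winning back much of that cost. From that uphill course it reasoned that the saddle point came somewhat late, only a short climb above an ion pair resting in a shallow well. For the geometry, it started from an ordinary metal-hydride distance and a finished carbon-hydrogen distance, then placed H1 at a moderately late stage between them.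

Time to test all that against the calculation, energies first. OrbMol v2 was fitted to ωB97M-V/def2-TZVPD, and a small network taught at that level on similar steps corrected its electronic energies. Zero-point energy is not part of the electronic energies, and a hydrogen moves in this step. Barriers count from the starting form, in gas-phase electronic energy. The calculation shows an activation barrier of 17.1 kcal/mol. The barrier counts from one conformer and arrangement of the partners, and a lower one may exist. The guess for the barrier, 14.0 kcal/mol, was 3.1 kcal/mol too low. Where does the step finish? The step ends 15.3 kcal/mol above its start. The guess for end minus start, 9.0 kcal/mol, lay 6.3 kcal/mol too low. The final form then faces a return barrier of 1.8 kcal/mol. One barrier of the step, forward or back, is near the error of the method.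

Now the geometry, and first the question of where H1 sits on its way across. C6-H1 is 1.56 Å at the top of the barrier, and Mn1-H1 measures 1.79 Å at the top of the barrier. The guess of 1.50 Å for C6-H1 in the transition state lay 0.06 Å too short, and for Mn1-H1 in the transition state the forecast was 1.80 Å, 0.01 Å too long. What about the amine hydrogen and the carbonyl? O3···H7 is 2.03 Å at the top of the barrier, and N7-H7 is 1.03 Å at the top of the barrier. O3-C6 is 1.26 Å at the top of the barrier. Around the metal, Mn1-N7 is 2.13 Å at the top of the barrier, and Mn1-P5 comes to 2.28 Å at the top of the barrier. Mn1-P8 is 2.33 Å at the top of the barrier.

Last stop is the final form, with the charge on O3 and manganese as the cation. At the end H7 is still on N7 and holds O3, and the two ions lie together as a pair. At the end H1 still bridges to Mn1, though the drawing shows no bond. One housekeeping line to finish these notes: bond lengths at the start and the end are left out, as too few were checked.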